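`c1cc(Br)ccc1NC(NC1(CCCC1)C(=O)N(c1[c:2]n(nc1C)C)C[CH:8]=[CH2:6])=O`

Student: At the transition state of this step, how far is C6 from C2, and what does reaching it cost?

Tutor: Let us begin with the drawing, which reads `c1cc(Br)ccc1NC(NC1(CCCC1)C(=O)N(c1[c:2]n(nc1C)C)C[CH:8]=[CH2:6])=O>>c1c(Br)ccc(c1)NC(=O)NC1(CCCC1)C(N1c2c(C)nn([c:2]2[CH2:6][CH:8]C1)C)=O`. What happens here is an attack of an aryl radical on an allyl group that closes a six-membered ring.

Look at the reactant. C2 is a carbon of a five-membered ring holding two adjacent nitrogen atoms, and it carries the unpaired electron. One ring neighbour of C2 is a nitrogen bearing a methyl group. The other is a ring carbon bearing an amide nitrogen. That amide nitrogen holds the allyl group, with C8 as the inner alkene carbon and C6 as the terminal methylene carbon. The same nitrogen also holds a carbonyl group attached to a cyclopentane ring, and that ring bears a urea arm ending in a bromophenyl group.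

Now the bonds. C6-C2 forms, and nothing breaks in the drawing. C6-C8 turns into a single bond, and the product has its unpaired electron on C8.

Two questions follow about the transition state. How far apart are C6 and C2 there? And how much has C6-C8 stretched? The optimised structure shows a C6-C2 distance of 2.39 Å in the transition structure, alongside a C6-C8 distance of 1.34 Å at the saddle. Set that beside C6-C8 of length 1.32 Å at the reactant end. The new ring in the product shows C6-C2 measuring 1.49 Å at the end of the path, together with C6-C8 measuring 1.50 Å at the end of the path.

What remains is the cost. Energies use the setting: gas-phase free energy (low modes after Grimme, at 298 K and 1 atm), with barriers measured from the starting minimum. Both geometries and energies were taken from OrbMol v2, a neural network potential. The step faces a barrier that comes to 3.1 kcal/mol. Its balance is a reaction energy of -43.1 kcal/mol between the two end minima. The path started from a single initial conformer. The potential stands in for ωB97M-V/def2-TZVPD.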